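`CC(=O)c1ccc([C@H:6]2[CH2:1][C:3](=O)[O:4]2)cc1>>CC(=O)c1ccc([CH:6]=[CH2:1])cc1.O=[C:3]=[O:4]`

`CCC[C@H:6]1[CH2:1][C:3](=O)[O:4]1>>CCC[CH:6]=[CH2:1].O=[C:3]=[O:4]`

Taken from left to right as drawn, the one reaction is a loss of carbon dioxide from a beta-lactone ([2+2] cycloreversion to an alkene) and so is the other.

The two structures differ at a single place, the group on C6: a 4-acetylphenyl group in the 4-acetylphenyl member, a propyl group in the propyl member. On the left-hand side of each reaction stands one molecule with a four-membered ring. Its ring atoms are, in order, C6, C1, C3 and O4, and C3 bears the carbonyl oxygen. On the right-hand side stand two molecules: an alkene that holds C1 and C6, and carbon dioxide that holds C3 and O4. In both members the C1-C3 bond breaks and the C6-O4 bond breaks. The C1-C6 bond rises to a double bond, and the O4-C3 bond rises to a double bond. The changed group sits directly on C6, an atom whose bonds change. On the left-hand side, C6 is the ring carbon bonded to O4; on the right-hand side, it is an alkene carbon. In the 4-acetylphenyl member a carbon of the phenyl ring is the atom bonded to C6, and the acetyl group stands further off, para to that carbon. In the propyl member the end carbon of the unbranched chain is the atom bonded to C6.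

Lower means more negative or less positive, and a lower member is named only where the two differ by more than 1.0 kcal/mol; structures are not part of the comparison: reactants and products are the gas-phase ones in both media; neither the kind of energy nor the level changes: each number is an electronic reaction energy at B3LYP-D3(BJ)/def2-SVP; right-hand side less left-hand side, taken between the separate, relaxed molecules of the two sides: that is either member's reaction energy. For the reaction energy in the gas phase the calculation returns -11.8 kcal/mol for the 4-acetylphenyl member and -6.9 kcal/mol for the propyl member; the two differ by 4.9 kcal/mol, with the 4-acetylphenyl member the lower. In a conductor-like polarizable continuum model of acetonitrile the reaction energy of the 4-acetylphenyl member is -9.2 kcal/mol and that of the propyl member -3.3 kcal/mol; the two differ by 5.9 kcal/mol, with the 4-acetylphenyl member the lower. On paper, the propyl member's reaction forwards and the 4-acetylphenyl member's backwards add up to an exchange, whose energy is the propyl member's reaction energy less the 4-acetylphenyl member's. Between the gas phase and the conductor-like model of acetonitrile the shifts in reaction energy are +2.6 kcal/mol for the 4-acetylphenyl member, +3.6 kcal/mol for the propyl member; with its sign, the difference is +4.9 kcal/mol before and +5.9 kcal/mol after the change, 1.0 kcal/mol apart. Within the class (196 counted pairs from 106 reactions), the median sizes are 2.7 kcal/mol for the shift of a reaction energy and 0.6 kcal/mol for the change of a difference; in eight pairs out of ten the change stays at 1.0 kcal/mol or less; for the 140 pairs that can be ranked in the gas phase, the ranking in the conductor-like model of acetonitrile is the same in 120, reversed in none and too close to call in 20; this pair is part of that count. On a further pair from this class, the difference in the gas phase serves as the estimate in the conductor-like model of acetonitrile, to within 1.0 kcal/mol eight times out of ten; the lower member stays the lower in 120 of 140 pairs that can be ranked; one reaction energy alone shifts by 2.7 kcal/mol in the median, at least double the 0.6 kcal/mol of a difference; the accuracy of the continuum model is not what these counts test. For this pair the rule is off by 1.0 kcal/mol, a miss within the 1.0 kcal/mol that covers eight pairs in ten; in the gas phase as in the conductor-like model of acetonitrile, the lower reaction energy belongs to the 4-acetylphenyl member.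

How often such an estimate holds was counted on some computed cases of the class; for further cases it may hold less often.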